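The one bond that has to break in `C[Si](C)(C)[C@:8]1(C)[CH:9]=[CH:1][C:5]1=O>>C[Si](C)(C)/[C:8](C)=[CH:9]\[CH:1]=[C:5]=O` is C5-C8, and the bonds to be made are double bonds between atoms already joined. The step drawn here, read from left to right, is an electrocyclic ring opening of a cyclobutenone to a vinylketene. The starting molecule is a four-membered ring of C8, C9, C1 and C5. C5 is the ketone carbon, double-bonded to its oxygen and joined to C1 and C8. C1 and C9 carry one hydrogen each and are linked by the ring's double bond. C8 is the stereocentre: it bears a methyl group and a trimethylsilyl group, besides its ring bonds to C9 and C5. With the ring open, the same carbons form a chain. C1-C9 drops to a single bond. C5-C1 rises to a double bond, which leaves C5 with two double bonds, one to C1 and one to oxygen: that is the ketene end of the product. C9-C8 rises to a double bond, and C8 closes the other end of the chain with its methyl and trimethylsilyl groups. The drawing fixes the geometry of that double bond: the silicon on C8 and C1 on C9 stand on the same side, the methyl group on the opposite side. The zero of every barrier is the reactant at its lowest located minimum; nothing was optimised in a solvent model: the gas-phase geometries are kept, and the energy in such a model is computed on them as they are; barriers are told in electronic energy, at B3LYP-D3(BJ)/def2-SVP. In the gas phase this step's barrier is 20.5 kcal/mol; in a conductor-like polarizable continuum model of acetonitrile it is 22.0 kcal/mol; the shift with the change of medium is +1.5 kcal/mol. Across the 919 steps counted in this class, the median shift of the barrier is +1.4 kcal/mol; eight of ten lie between +0.4 kcal/mol and +2.1 kcal/mol; this step is one of the counted; it lies within that span. As for a further step of this class, to get the barrier in the conductor-like model of acetonitrile, add 1.4 kcal/mol to the one in the gas phase; the margin on that is 1.0 kcal/mol, the farthest that the span runs from its median; the margin is on the shift alone, not on how true the continuum model is; the margin of this class is larger than half of its median shift (1.0 kcal/mol against 1.4 kcal/mol): in eight of ten counted steps the barrier shifts the same way, by +0.4 kcal/mol at one end and +2.1 kcal/mol at the other. Taking this step as the case, 20.5 kcal/mol plus 1.4 kcal/mol is 21.9 kcal/mol, while the conductor-like model of acetonitrile gives 22.0 kcal/mol, so that 0.1 kcal/mol lies between the two, inside the margin; with nothing added the gap would be 1.5 kcal/mol.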